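Look at `Cc1c[nH:2][c:3]([CH3:6])c1` and put yourself in the forecaster's seat. The forecaster thought at once of a shift of a methyl group from one ring atom to its neighbour. What do the drawn structures tell you? The methyl carbon C6 is bonded to the ring carbon C3, and C3 is bonded to the ring nitrogen N2, which already carries a hydrogen. In the step C6-C3 breaks and C6-N2 forms. The product, `CC1=C[NH+:2]([CH3:6])[C-:3]=C1`, is drawn with a positive formal charge on N2 and a negative formal charge on C3. A second methyl group stays on the ring, away from the reacting atoms. C6, C3 and N2 make up a ring of three atoms at the transition state.

How did the forecast go on from there? The forecaster reasoned that the pyrrole would give up its cyclic stabilisation on the way to a product with separated charges. It reasoned that such a product should lie high above the reactant. The forecaster argued that the transition state should therefore look like the product. It expected the bridging methyl carbon to be closer to the nitrogen than to the carbon that it leaves, and it expected both distances to be beyond those of ordinary single bonds.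

What about the height of the climb? The forecaster judged that a methyl group should be a poor migrating group, because it would have no lone pair and no pi system to spread the bridging electrons. It thought that the lone pair on nitrogen would be tied up in the ring and could give no help. The forecaster concluded that these points, along with the three-centre arrangement and the developing charge separation, should make the step costly.

Now to the calculation, geometry first. You start with C6-C3 measuring 1.49 Å at the reactant end of the path. At the saddle point the calculation gives 1.87 Å for C6-N2 and 2.13 Å for C6-C3 at the transition state. The migration ends with C6-N2 measuring 1.48 Å at the product end of the path. As for the course of the path, the path runs in one stage.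

How much bonding is there in the three-membered ring? A word on definitions: charges are IAO charges and bond orders are Wiberg bond orders in the IAO basis, at B3LYP-D3(BJ)/def2-SVP. The calculation gives a bond order of 0.52 for C6-N2 at the transition state and a bond order of 0.35 for C6-C3, and beside them a bond order of 0.99 for C3-N2. Measured as progress, on average the two forming and breaking bonds stand at 61% of their change in bond order. Where does the charge go? For the ring carbon the calculation gives a charge of 0.06 e on C3 at the reactant end of the path and then a charge of -0.27 e on C3 at the transition state.

You now need energies, and a convention for them: what follows is electronic energy at M06-2X/def2-TZVP on geometries from B3LYP-D3(BJ)/def2-SVP in the gas phase wherever nothing else is named, with each barrier counted from the minimum at the reactant end of the path. The calculation gives a 111.9 kcal/mol barrier in electronic energy above the minimum at the reactant end of the path at M06-2X/def2-TZVP//B3LYP-D3(BJ)/def2-SVP in the gas phase. For the whole step it gives a reaction energy of 80.4 kcal/mol in electronic energy between the minima at the two ends of the path at M06-2X/def2-TZVP//B3LYP-D3(BJ)/def2-SVP in the gas phase.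

Take the guesses one at a time. On the position of the saddle point: the blind forecast that the transition state would be late holds: this is a late transition state. On the distance to nitrogen: the blind forecast of 1.80 Å for C6-N2 at the transition state came out 0.07 Å too short, which counts as a hit. On the distance to the ring carbon: the forecast of 2.10 Å for C6-C3 came out 0.03 Å too short, which counts as a hit. On the energy: the blind forecast of 75.0 kcal/mol for the barrier in electronic energy above the minimum at the reactant end of the path at M06-2X/def2-TZVP//B3LYP-D3(BJ)/def2-SVP in the gas phase came out 36.9 kcal/mol too low.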